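A: Begin with the ring as drawn. `O=C[c:2]1[n:9][o:3][cH:1][cH:6]1` is a ring of five atoms: C2, N9, O3, C1 and C6. C2 carries a formyl group outside the ring and sits between N9 and C6. C1 and C6 each carry one hydrogen, and C1 is bonded to the ring oxygen O3.

B: And the products?

A: `[CH:1]#[CH:6]` from C1 and C6, and `[O-]C=[C:2]=[N+:9]=[O:3]`, which keeps C2, N9, O3 and the formyl carbon with its oxygen. Here is the whole change: `O=C[c:2]1[n:9][o:3][cH:1][cH:6]1>>[CH:1]#[CH:6].[O-]C=[C:2]=[N+:9]=[O:3]`.

B: So two ring bonds go. C2-C6 breaks and O3-C1 breaks. What remains between C1 and C6?

A: C1-C6 rises to a triple bond in the drawn product. In the other fragment as drawn, N9-O3 and the bond from C2 to the formyl carbon rise to double bonds, and the formyl C=O drops to a single bond. All five ring atoms take part, and the reacting atoms make a ring of five at the transition state.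

B: Then my questions. Do the two breaking bonds go together or one after the other? Where on the path does the transition state lie? How high is the barrier?

A: Conventions come ahead of any number: the bond orders are of Wiberg's kind, in the IAO basis and the charges are IAO charges. Also, the level is B3LYP-D3(BJ)/def2-SVP in the gas phase and the energies are given in electronic energy, unless something else is named; a barrier is counted from the minimum at the reactant end of the path.

B: Show me the two ring bonds near the reactant end. I want the lengths of the carbon-carbon and the carbon-oxygen bond there.

A: The calculation gives that at 3% of the stretch of the path in which the bonds change the electronic energy at B3LYP-D3(BJ)/def2-SVP in the gas phase is 7.2 kcal/mol above the minimum at the reactant end of the path, with C2-C6 at 1.44 Å (bond order 1.17), O3-C1 at 1.50 Å (1.03).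

B: Now go toward the top. The same two bonds are the thing to look at, along with the energy.

A: There at 75% of that stretch the energy is 89.9 kcal/mol, with C2-C6 at 2.03 Å (bond order 0.39), O3-C1 at 2.55 Å (0.22).

B: Is that point the transition state itself?

A: The calculation places it a little beyond: the transition state comes at 82% of the stretch of the path in which the bonds change.

B: How does that position count against the bond changes?

A: Judged by how far the bond changes have come, the transition state is late.

B: Is there any pause on the way, a second stage?

A: Along the path the bonds change in one stage.

B: Then the height. What does the path's own top come to?

A: The calculation gives a 91.0 kcal/mol barrier in electronic energy above the minimum at the reactant end of the path at B3LYP-D3(BJ)/def2-SVP in the gas phase.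

B: And with the second functional on the same geometries?

A: That gives a 99.6 kcal/mol barrier in electronic energy above the minimum at the reactant end of the path at ωB97M-V/def2-TZVP//B3LYP-D3(BJ)/def2-SVP in the gas phase.

B: One question is still open, the sequence of the two breaking bonds.

A: By the calculation, along the path C2-C6 lags behind O3-C1.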